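In `O=C1CC/[N+:4](=[CH:8]\C2CC2)[N-:7]1.C[N:3]=[CH2:6]>>C[N:3]1[N:7]2C(=O)CC[N:4]2[C@@H:8](C2CC2)[CH2:6]1`, two bonds have to be made, C8-C6 and N7-N3. C8-N4 drops to a single bond and C6-N3 drops to a single bond, and the drawing shows no bond that breaks outright. The five-membered ring of the left-hand partner holds a carbonyl group, two methylene groups, N4 and N7. N4 bears the formal positive charge and N7 the formal negative charge, while C8, doubly bonded to N4, carries a cyclopropyl group. The imine partner has a methyl group on N3 and a methylene end at C6. In the product, N3, N7, N4, C8 and C6 make up a new five-membered ring, which has the atoms N4 and N7 in common with the old one.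

As drawn, from left to right, this step is a 1,3-dipolar cycloaddition of an azomethine imine to an imine. This way round is one of two ways in which these two partners could add; calculation alone does not settle which way such partners take in an experiment.

The saddle point, of exo shape, and the minima on both sides were optimised at B3LYP-D3(BJ)/def2-SVP; B3LYP-D3(BJ)/def2-TZVP and ωB97X-D/6-311+G(d,p) are single points on those structures. What does each change of level do to the barrier? How high is the barrier at each of the three levels? And what is the energy difference between the two sides of the reaction at each of them?

What follows is electronic energy at B3LYP-D3(BJ)/def2-SVP in the gas phase, with each barrier counted from the separated molecules, wherever nothing else is named. For the change of basis set alone, from B3LYP-D3(BJ)/def2-SVP to B3LYP-D3(BJ)/def2-TZVP//B3LYP-D3(BJ)/def2-SVP the barrier, counted from the separated molecules, rises by 6.0 kcal/mol; both barriers are in electronic energy in the gas phase. For the change of both functional and basis set, from B3LYP-D3(BJ)/def2-SVP to ωB97X-D/6-311+G(d,p)//B3LYP-D3(BJ)/def2-SVP the barrier, counted from the separated molecules, rises by 4.0 kcal/mol; both barriers are in electronic energy in the gas phase.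

With the shifts stated, the barriers themselves come next. Keeping the structures of the saddle point and of the minima on both sides as B3LYP-D3(BJ)/def2-SVP gave them, the barrier in electronic energy above the separated molecules in the gas phase is 9.7 kcal/mol at B3LYP-D3(BJ)/def2-SVP, 15.7 kcal/mol at B3LYP-D3(BJ)/def2-TZVP and 13.7 kcal/mol at ωB97X-D/6-311+G(d,p).

Now the two sides of the reaction, at the same three levels. The level of the geometry returns a reaction energy of -15.5 kcal/mol between the separate, relaxed molecules of the two sides, in electronic energy at B3LYP-D3(BJ)/def2-SVP in the gas phase. The next single point has a reaction energy of -6.4 kcal/mol between the separate, relaxed molecules of the two sides, in electronic energy at B3LYP-D3(BJ)/def2-TZVP//B3LYP-D3(BJ)/def2-SVP in the gas phase. The last one has a reaction energy of -17.6 kcal/mol between the separate, relaxed molecules of the two sides, in electronic energy at ωB97X-D/6-311+G(d,p)//B3LYP-D3(BJ)/def2-SVP in the gas phase.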